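Before any calculation, the forecaster had the drawn structures, the bonds that change, the level and the medium to go on. It had no energy, no distance and no bond order in view.

What is drawn? The step runs `COC(=O)[c:1]1o[cH:7][cH:6][cH:9]1.FC(F)[CH:4]=[O:8]>>COC(=O)[C@@:1]12O[C@@H:7]([CH:6]=[CH:9]1)[O:8][C@H:4]2C(F)F`. As drawn, from left to right, this step is a hetero-Diels-Alder reaction of a diene with a heterodienophile. Partner A is `COC(=O)[c:1]1[cH:9][cH:6][cH:7]o1`, which bears C1, C6, C7 and C9, and partner B is `[O:8]=[CH:4]C(F)F`, which bears C4 and O8.

Which bonds are at stake? Two bonds form: C1-C4 and C7-O8. Partner A is a five-membered ring whose oxygen sits between C1 and C7, and the ester group stands on C1. Partner B carries the difluoromethyl group on C4. In the drawing, C9-C6 rises to a double bond and C4-O8 drops to a single bond.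

How high should the barrier be? The forecaster reasoned that the ester group would pull electron density out of the ring and weaken partner A as a donor. The forecaster expected the difluoromethyl group to make partner B a good acceptor. The forecaster judged this pairing unbalanced. The ring was also expected to pay a penalty for reacting. The forecaster concluded that these costs would push the barrier up.

What should the forming bonds look like at the transition state? The forecaster reasoned that the electrophilic carbon C4 would reach the nucleophilic ring carbon C1 over the shorter forming bond. The forecaster expected C7-O8 to stay noticeably longer.

Where should the transition state lie on the path? The forecaster reasoned that a ring paying that penalty, in a step close to thermoneutral, would give a transition state resembling the product. The forecaster concluded that it would be late.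

So how high is the barrier? What follows is free energy (low modes after Grimme, 1 M) at ωB97M-V/def2-TZVP on geometries from B3LYP-D3(BJ)/def2-SVP in the gas phase, with each barrier counted from the separated molecules, wherever nothing else is named. The calculation arrives at a barrier of 33.5 kcal/mol in free energy (low modes after Grimme, 1 M) above the separated molecules at ωB97M-V/def2-TZVP//B3LYP-D3(BJ)/def2-SVP in the gas phase. The blind forecast of 34.0 kcal/mol for the barrier in free energy (low modes after Grimme, 1 M) above the separated molecules at ωB97M-V/def2-TZVP//B3LYP-D3(BJ)/def2-SVP in the gas phase came out 0.5 kcal/mol too high, which counts as a hit.

What of the geometry at the saddle point? In the calculation its reacting atoms form a ring of six atoms, in the endo arrangement of the difluoromethyl group. The optimised structure has a C1-C4 distance of 1.86 Å at the transition state. The forecast of 2.02 Å for C1-C4 came out 0.16 Å too long. The carbon-oxygen bond that forms appears as a C7-O8 distance of 1.95 Å. The forecast of 2.32 Å for C7-O8 came out 0.37 Å too long.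

Which pair of frontier orbitals lies closer in energy? The gap from the HOMO of partner B to the LUMO of partner A at B3LYP-D3(BJ)/def2-SVP, 6.6 eV, is larger than the gap from the HOMO of partner A to the LUMO of partner B at B3LYP-D3(BJ)/def2-SVP, 4.9 eV.

Where, then, does the transition state stand? Along the path the bonds change in one stage. By bond order is meant the Wiberg bond order in the IAO basis, by charge the IAO charge, at B3LYP-D3(BJ)/def2-SVP. The two new bonds show a bond order of 0.59 for C1-C4 at the transition state and a bond order of 0.40 for C7-O8. The old carbonyl bond shows a bond order of 1.32 for C4-O8. Around the ring the computed structure has a bond order of 1.65 for C9-C6, a bond order of 1.15 for C1-C9 and a bond order of 1.21 for C6-C7. Counted against the ends of the path, C1-C4 has made 65% of its change in bond order, and C7-O8 has made 45% of its change in bond order. The pair of forming bonds comes with a synchronicity of 0.82 at the transition state. On average the two forming bonds stand at 55% of their change in bond order at the transition state. The blind forecast that the transition state would be late does not hold: the transition state is central.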